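`CC(N)[CH2:2][NH:8][CH:6](C)[CH:3](C)C`

The ring of atoms in which the bonds change has five atoms at the saddle point, H2, C2, N8, C6 and C3, and the heavy atoms among them carry these labels in the reaction: `CC(N)[CH2:2][NH:8][CH:6](C)[CH:3](C)C>>C[C@@H](N)/[CH:2]=[NH+:8]\[CH-:6]C.C[CH2:3]C`. In this step a carbon-hydrogen bond forms, a carbon-carbon bond breaks, a carbon-hydrogen bond breaks and a carbon-nitrogen single bond becomes a double bond; the steps of its class, steps that start from one molecule, taken from two public data sets and computed anew, all share this pattern of bonds between the same elements. The sorting looks at the changing bonds and at which of them share an atom, at nothing beyond in the molecule; the members hold up to 10 non-hydrogen atoms.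

The reactant is a single open-chain secondary amine, with every bond between its heavy atoms drawn single. N8 bears one hydrogen and links two carbon chains. On one side stands C2, a methylene carbon with H2 as one of its two hydrogens; its further neighbour is a carbon that bears a primary amino group, a methyl group and a hydrogen. On the other side stands C6, a carbon with a methyl group and one hydrogen, and its remaining bond goes to C3. C3 is the centre of an isopropyl group, with two methyl groups and one hydrogen of its own.

The step splits this molecule in two. C6-C3 breaks, and the isopropyl end comes away from the chain. C2-H2 breaks and C3-H2 forms in the same step, so C3 now bears the former H2 where it was bonded to C6, and that fragment is propane. In the other product, C2-N8 rises to a double bond, with C2 bearing one hydrogen and N8 bearing a hydrogen and a formal positive charge. C6 now bears a methyl group, one hydrogen and a formal negative charge. The two formal charges cancel, and this product is neutral overall.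

The two barriers told here count from the minimum at the reactant end of the path; in this class one molecule passes through the saddle point; all at B3LYP-D3(BJ)/def2-SVP, geometries and harmonic frequencies too, as an ideal gas at 298.15 K and 1 atm. To the electronic barrier are added the changes in zero-point energy and thermal enthalpy and the entropy term, which is minus the temperature times the change in entropy. This step's barrier goes from 75.3 kcal/mol in electronic energy to 68.3 kcal/mol in free energy: by -7.0 kcal/mol. -1.7 kcal/mol is the entropy term by itself: translation and nearly all rotation of the single molecule carry through to the saddle point unchanged. 69 steps of the class are counted: their median correction is -6.3 kcal/mol, and four of five run from -7.3 kcal/mol to -4.1 kcal/mol; this step's correction lies inside that range. A margin of 2.2 kcal/mol around the electronic barrier less 6.3 kcal/mol took in at least four in five of these steps: keep it for a further step. On this step the rule predicts 69.0 kcal/mol, the calculation finds 68.3 kcal/mol, 0.7 kcal/mol away, inside the margin. This step's electronic barrier is better taken from ωB97M-V/def2-TZVP, which on the same geometries gives 84.6 kcal/mol.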